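Here is the structure you asked about: `C/[C:2](c1ccc(C(F)(F)F)nc1)=[CH:6]\[C:5](=[O:3])[N:4]1[CH2:1]Cc2c(Cl)c(O)c(O)c(Cl)c2[CH2:7]1`. Start at the methyl group on the left. It sits on C2, which also carries a pyridine ring bearing a trifluoromethyl group, and C2 is joined by a double bond to C6. From C6 the chain passes to C5, which holds O3 as its carbonyl oxygen and is bonded to N4. N4 sits in a saturated ring with two methylene neighbours, C1 and C7, and that ring is fused to a benzene ring carrying two chlorines and two hydroxyl groups. C7 is bonded straight to the benzene ring, while C1 reaches it through one further methylene. Your question concerns the bond C5-N4. The step is a turn around the carbon-nitrogen bond in a tertiary amide. Everything below comes from one calculation. Behind both energies and geometries stands OrbMol v2, which is a neural network potential. A forecast came before it. Its author had the drawing, the kind of step and a note on the starting form, and no number.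

The forecaster took C5-N4 for an ordinary amide bond and reasoned that the barrier came mainly from losing the donation of the nitrogen lone pair into the carbonyl. C7 was benzylic and the chlorine beside it added bulk, but that chlorine pointed away from the acyl group, and the forecaster judged the two rotamers close in energy. The alkene C6-C2 competed weakly with nitrogen for the carbonyl and kept its conjugation once nitrogen stopped donating, which stabilised the twisted geometry a little, though the electron-poor pyridine ring weakened that effect. Crowding between C6 and the methylene on its side raised the planar minimum a little and lowered the barrier further. With nothing around the molecule to stabilise the polar planar form, the forecaster placed the barrier a little under the usual figure for a simple dialkyl amide. At the transition state, the forecaster reasoned, nitrogen pyramidalised, its lone pair left conjugation, and the axis stretched almost to the length of a carbon-nitrogen single bond.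

Now for what the calculation found. OrbMol v2 aims to copy ωB97M-V in def2-TZVPD. C1 and C7 trade places: C1 is on the side of O3 before the turn, C7 after the turn. Before the turn the torsion angle O3-C5-N4-C1 is about 0°, at the transition state 61°, after the turn about 175°. The torsion angle O3-C5-N4-C7 moves from about -165° before the turn to -61° in the transition structure and to about -10° after the turn. At the transition state both groups on N4 lean toward O3, one on each face of the carbonyl plane. At the saddle point C5-N4 is 1.45 Å; it is 1.37 Å before the turn and 1.37 Å after the turn. At the saddle point C5-O3 comes to 1.21 Å; it is 1.22 Å before the turn and 1.22 Å after the turn. The sum of the three bond angles at N4 is 359° before the turn, about 330° at the transition state and 360° after the turn. A turn about C6-C5 comes with the motion. The twist about C6-C5 (zero when flat) goes from about 45° before the turn to about 5° in the transition structure and to about 30° after the turn.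

Next comes the energy. Gas-phase electronic energy is meant, measured from the starting minimum. The barrier is a climb of 13.2 kcal/mol to the saddle point. One initial conformer underlies the barrier. The end minus the start is -0.3 kcal/mol, too little to call one the lower. Just one of the two ways over the top was followed.

Back to the forecast. The guess of 15.0 kcal/mol for the barrier came out 1.8 kcal/mol too high. The guess of 1.45 Å for the axis at the transition state met the computed value.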